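The forecaster thought of an internal elimination the moment it saw the structures. It reasoned that a reactant with a negative oxygen next to a positive nitrogen would gain by collapsing into two neutral fragments. The step should then run downhill.

Which bonds are at stake? As drawn, the reactant `C[C@H:1]([CH2:8]C#N)[N+:7](C)(C)[O-:5]` has N7 on C1, O5 on N7 and the cyano group on C8, and C8 is joined to C1. C1 also bears a methyl group. The products are the alkene `C/[CH:1]=[CH:8]/C#N` and the hydroxylamine `C[N:7](C)[OH:5]`. The H8-O5 bond forms, the H8-C8 and C1-N7 bonds break, and C8-C1 rises to a double bond.

How high should the climb be? The forecaster reasoned that the cyano group on C8 would make H8 far more acidic than an ordinary aliphatic hydrogen. It expected the negative charge left on C8 to spread onto the nitrile. The new double bond should end up conjugated with the cyano group, and that should ease the transition state as well as the product. The methyl group on C1 was thought to help the nitrogen leave a little. The forecaster concluded that the barrier would lie below that of an unactivated elimination of this type.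

What should the saddle point look like? The forecaster pictured H8 moving across to O5 while C1-N7 would be stretched and still unbroken. It expected H8-C8 to be somewhat longer than a normal bond. It expected C1-N7 to have stretched clearly beyond its length in the reactant. The forecaster judged that the transition state would be central. It argued that a downhill step would still need the ring organised and the proton partly transferred.

How high is the climb in the calculation? Energies are given in electronic energy at ωB97M-V/def2-TZVP//B3LYP-D3(BJ)/def2-SVP in the gas phase, unless something else is named, and a barrier is counted from the reactant at its lowest located minimum. Keeping the structures of the saddle point and of the minima on both sides as B3LYP-D3(BJ)/def2-SVP gave them, the barrier in electronic energy above the reactant at its lowest located minimum in the gas phase is 12.3 kcal/mol at B3LYP-D3(BJ)/def2-SVP, 15.2 kcal/mol at B3LYP-D3(BJ)/def2-TZVP, 11.6 kcal/mol at PBE0-D3(BJ)/def2-SVP, 13.7 kcal/mol at ωB97X-D/def2-SVP and 17.2 kcal/mol at ωB97M-V/def2-TZVP. The blind forecast of 24.0 kcal/mol for the barrier in electronic energy above the reactant at its lowest located minimum at ωB97M-V/def2-TZVP//B3LYP-D3(BJ)/def2-SVP in the gas phase was 6.8 kcal/mol too high. The overall step carries a 5.5 kcal/mol reaction energy in electronic energy between the separate, relaxed molecules of the two sides at ωB97M-V/def2-TZVP//B3LYP-D3(BJ)/def2-SVP in the gas phase.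

How long are the changing bonds? Around C8, the path opens with H8-C8 measuring 1.11 Å at the reactant end of the path, and the saddle point has H8-C8 measuring 1.44 Å at the transition state. The forecast of 1.38 Å for H8-C8 was 0.06 Å too short, which counts as a hit. The bond to nitrogen comes next, with C1-N7 measuring 1.56 Å at the reactant end of the path and then C1-N7 measuring 1.77 Å at the transition state. The forecast of 2.05 Å for C1-N7 was 0.28 Å too long. On the oxygen side the saddle point has H8-O5 measuring 1.19 Å, and the path closes with H8-O5 measuring 0.97 Å at the product end of the path.

What motion carries the system across? The calculation finds a single imaginary frequency of 999i cm-1. Within that mode, of the stretching of the three forming and breaking bonds in the imaginary mode, H8-C8 makes up 54%. In the same mode, of the stretching of the three forming and breaking bonds in the imaginary mode, H8-O5 makes up 46%. For the bond to nitrogen, of the stretching of the three forming and breaking bonds in the imaginary mode, C1-N7 makes up 0%.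

In what sequence do the bonds move? Charges are IAO charges and bond orders are Wiberg bond orders in the IAO basis, at B3LYP-D3(BJ)/def2-SVP. Along the path the bonds change in one stage. Along the path H8-C8 and H8-O5 change together, and along the path C1-N7 lags behind H8-C8.

What happens to the charges on the atoms that trade the hydrogen? For the oxygen, the path opens with -0.70 e on O5 at the reactant end of the path, and the saddle point has -0.51 e on O5 at the transition state. For the hydrogen, the same two points carry 0.20 e on H8 at the reactant end of the path and 0.27 e on H8 at the transition state.

How far has each bond come at the saddle point? The computed structure has an H8-O5 bond order of 0.48 and an H8-C8 bond order of 0.39. Beside these stand a C1-N7 bond order of 0.64 and a C8-C1 bond order of 1.15. Counted as progress, H8-O5 stands at 54% of its change in bond order, and H8-C8 stands at 56% of its change in bond order. For the bond to nitrogen, C1-N7 stands at 26% of its change in bond order. On average the three forming and breaking bonds stand at 45% of their change in bond order, with a synchronicity of 0.79 at the transition state. The blind forecast that the transition state would be central holds: the saddle point is central.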